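In `CN1[CH2:4][C:1](c2ccccc2Cl)=[C:7](C)[CH2:3]1>>Cn1[cH:4][c:1](-c2ccccc2Cl)[c:7](C)[cH:3]1.[H][H]`, a methyl group sits on the ring nitrogen, and that nitrogen is bonded to both C4 and C3. C4 carries H4 and stands next to C1, which bears the chlorophenyl group. C3 carries H3 and stands next to C7, which bears a methyl group. C1 and C7 share the one double bond of the five-membered ring. The step drawn here, read from left to right, is a loss of dihydrogen from a five-membered ring (a 1,4-elimination across the ring). Two bonds break, H4-C4 and C3-H3, and one forms, H4-H3.

What should this step cost, and how should it run? The forecaster reasoned that both carbon-hydrogen bonds would have to stretch before the new bond between the hydrogens could compensate. It expected the lone pair on the ring nitrogen and the forming ring system to trim the barrier. The forecaster judged that the difference between the chlorophenyl and methyl groups would be too small to separate the two hydrogens in time. The forecaster concluded that both bonds would break together in one continuous stage. The forecaster reasoned that the gain in energy should pull the transition state toward the reactant side, and it reasoned that stretching two bonds should push it the other way. The forecaster concluded that the transition state would be central.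

Two conventions apply from here on. Unless something else is named, an energy here is an electronic energy at B3LYP-D3(BJ)/def2-SVP in the gas phase, and a barrier is counted from the minimum at the reactant end of the path. By bond order is meant the Wiberg bond order in the IAO basis, by charge the IAO charge.

Where does the transition state lie? The transition state comes at 36% of the stretch of the path in which the bonds change. The blind forecast that the transition state would be central holds: judged by how far the bond changes have come, the transition state is central. The bonds to look at there are H4-H3, H4-C4 and C3-H3: 36% into the stretch of the path in which the bonds change, the electronic energy at B3LYP-D3(BJ)/def2-SVP in the gas phase stands at 45.8 kcal/mol above the minimum at the reactant end of the path; H4-H3 is 1.10 Å long (bond order 0.40), H4-C4 is 1.49 Å long (0.48), C3-H3 is 1.52 Å long (0.46).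

How high is the climb to that point? The calculation gives a barrier in electronic energy above the minimum at the reactant end of the path at B3LYP-D3(BJ)/def2-SVP in the gas phase that comes to 45.8 kcal/mol, with a barrier in electronic energy above the minimum at the reactant end of the path at ωB97M-V/def2-TZVP//B3LYP-D3(BJ)/def2-SVP in the gas phase that comes to 48.8 kcal/mol beside it. The blind forecast of 50.0 kcal/mol for the barrier in electronic energy above the minimum at the reactant end of the path at B3LYP-D3(BJ)/def2-SVP in the gas phase came out 4.2 kcal/mol too high.

Do the two carbon-hydrogen bonds change together or one after the other? The blind forecast that the two bonds would change together along the path holds: along the path C3-H3 and H4-C4 change together. At the transition state, C3-H3 and H4-C4 are about equally far along. For the bond between the two hydrogens, along the path H4-C4 and H4-H3 change together, and along the path C3-H3 and H4-H3 change together.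

In how many stages does the path run? The blind forecast that the path would run in one stage holds: along the path the bonds change in one stage.

Look again at H4-H3, H4-C4 and C3-H3: 100% into the stretch of the path in which the bonds change, the electronic energy at B3LYP-D3(BJ)/def2-SVP in the gas phase stands at 15.8 kcal/mol above the minimum at the reactant end of the path; H4-H3 is 0.77 Å long (bond order 0.93), H4-C4 is 2.13 Å long (0.04), C3-H3 is 2.16 Å long (0.04). At 100% of that stretch the path is not yet at its end: the energy there lies 11.8 kcal/mol above the minimum at the product end of the path. The step carries a reaction energy in electronic energy between the minima at the two ends of the path at B3LYP-D3(BJ)/def2-SVP in the gas phase that comes to 4.0 kcal/mol. At this level the step is uphill between those minima, so the forecaster's expectation that it would release energy does not hold.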